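For the step drawn below, what barrier does each of three levels of theory give, and what does each change of level do to that barrier?

The step as drawn is `Clc1ccc([C:3]#[N+:5][S-:1])cc1.C[C:8](C)=[CH2:2]>>C[C:8]1(C)[S:1][N:5]=[C:3](c2ccc(Cl)cc2)[CH2:2]1`. On the left, C3 carries a phenyl ring with a chlorine atom at the position opposite the point of attachment. C3 is also bonded to N5, which bears a formal positive charge, and N5 is bonded to S1, which bears a formal negative charge. In the second molecule, C2 is a methylene end with two hydrogens, while C8 carries two methyl groups and no hydrogen. The labels pair these ends: C3-C2 forms at the methylene end, and S1-C8 forms at the carbon with the two methyl groups. Two bonds form. C2-C8 drops to a single bond, and C3-N5, drawn triple on the left, is drawn double on the right. The drawn product is a five-membered ring of C8, S1, N5, C3 and C2, with the aryl group still on C3 and both methyl groups still on C8.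

The step drawn here, read from left to right, is a 1,3-dipolar cycloaddition of a nitrile sulfide to an alkene.

The saddle point and the minima on both sides were optimised at B3LYP-D3(BJ)/def2-SVP, and every other level is a single point on those geometries. For the energies, unless something else is named, an energy here is an electronic energy at B3LYP-D3(BJ)/def2-SVP in the gas phase, and a barrier is counted from the separated molecules. Two questions are open. What does the dispersion term do to the barrier of this saddle point? And what does the change of basis set do to it?

On the dispersion term, at B3LYP-D3(BJ)/def2-SVP, in electronic energy, the D3(BJ) dispersion term lowers the barrier, counted from the separated molecules, by 8.8 kcal/mol. On the basis set, set against B3LYP-D3(BJ)/def2-SVP, B3LYP-D3(BJ)/def2-TZVP//B3LYP-D3(BJ)/def2-SVP raises the barrier, counted from the separated molecules, by 2.9 kcal/mol, both in electronic energy in the gas phase.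

How high, then, is the barrier at each level? With the saddle point and the minima on both sides kept as optimised at B3LYP-D3(BJ)/def2-SVP, the barrier in electronic energy above the separated molecules in the gas phase comes to 6.0 kcal/mol at B3LYP-D3(BJ)/def2-SVP, 14.8 kcal/mol at B3LYP/def2-SVP and 8.8 kcal/mol at B3LYP-D3(BJ)/def2-TZVP.

What separates the two drawn sides in energy? At the geometry's own level, the calculation has a reaction energy in electronic energy between the separate, relaxed molecules of the two sides at B3LYP-D3(BJ)/def2-SVP in the gas phase that comes to -44.3 kcal/mol. Next comes a reaction energy in electronic energy between the separate, relaxed molecules of the two sides at B3LYP/def2-SVP//B3LYP-D3(BJ)/def2-SVP in the gas phase that comes to -34.8 kcal/mol. The third level gives a reaction energy in electronic energy between the separate, relaxed molecules of the two sides at B3LYP-D3(BJ)/def2-TZVP//B3LYP-D3(BJ)/def2-SVP in the gas phase that comes to -40.4 kcal/mol. Outside that comparison, ωB97M-V/def2-TZVP, which benchmarks usually find more accurate, gives this step a barrier of 11.0 kcal/mol and a reaction energy of -51.9 kcal/mol on the same geometries.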